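A methyl group on the ring nitrogen and a pentafluorophenyl group on a neighbouring ring carbon are the substituents of the five-membered ring in the reactant of `C[N:7]1[C:5](=[O:2])[C:6](=O)[CH:1]=[C:9]1c1c(F)c(F)c(F)c(F)c1F>>C/[N:7]=[C:9](\c1c(F)c(F)c(F)c(F)c1F)[CH:1]=[C:6]=O.[C-:5]#[O+:2]`. The step drawn here, read from left to right, is a loss of carbon monoxide from a pyrrole-2,3-dione to an imidoylketene. The reactant, `C[N:7]1[C:5](=[O:2])[C:6](=O)[CH:1]=[C:9]1c1c(F)c(F)c(F)c(F)c1F`, holds two adjacent carbonyl groups. C5, the carbonyl carbon that bears O2, is bonded to N7 on one side and to the carbonyl carbon C6 on the other. N7 carries the methyl group. C9 carries the pentafluorophenyl group, and C1, the carbon between C6 and C9, carries a hydrogen. The product side consists of two separate molecules. One is carbon monoxide, `[C-:5]#[O+:2]`, which contains C5 and O2 and no other atom. The other is the open-chain imidoylketene `C/[N:7]=[C:9](\c1c(F)c(F)c(F)c(F)c1F)[CH:1]=[C:6]=O`. N7-C5 breaks. C5-C6 breaks. These two losses free C5 from the ring, and no pair of atoms that stands apart in the reactant is bonded in the products. The remaining changes lie in bonds already present. C5-O2, drawn double in the reactant, is the triple bond of carbon monoxide. N7-C9 rises to a double bond, and this new imine unit has the methyl group on N7 and the pentafluorophenyl group on C9. C1-C9 drops to a single bond. C6-C1 rises to a double bond, and C6 is the central carbon of the ketene unit. Throughout this class one molecule becomes two; the geometries, the harmonic frequencies and the energies all come from one level, B3LYP-D3(BJ)/def2-SVP in the gas phase; both reaction energies are taken between the separate, relaxed molecules of the two sides, the reactant side's energy being taken off the product side's. The electronic reaction energy of this step, 38.6 kcal/mol, becomes 33.6 kcal/mol with zero-point energy: the correction amounts to -5.0 kcal/mol. Zero-point energy is what vibrations hold even at absolute zero; two molecules made from one have fewer vibrations together than the one had. Over all 8,144 computed steps in which one molecule becomes two, whatever their class, none larger than 24 non-hydrogen atoms, the median of the corrections is -3.8 kcal/mol and four in five fall between -5.0 kcal/mol and -2.4 kcal/mol; without a class to go by, the estimate is the electronic reaction energy less 3.8 kcal/mol, give or take 1.4 kcal/mol. In this one class 226 steps are counted: median correction -4.8 kcal/mol, four fifths of them between -5.1 kcal/mol and -4.6 kcal/mol; the step told here stands inside that range. With the class known, take 4.8 kcal/mol off a further step's electronic reaction energy to get the one with zero-point energy, with a margin of 0.3 kcal/mol (how far that range reaches from its median); neither margin says how accurate a reaction energy is at this level: each measures the spread of the correction. Here the rule by the count of molecules yields 34.8 kcal/mol and the calculation 33.6 kcal/mol: a gap of 1.2 kcal/mol, inside that rule's margin of 1.4 kcal/mol. Worked with the class's median, 38.6 kcal/mol less 4.8 kcal/mol comes to 33.8 kcal/mol, 0.2 kcal/mol from the computed 33.6 kcal/mol, inside the class's margin of 0.3 kcal/mol; on this step the class's rule is the closer of the two. B3LYP-D3(BJ)/def2-SVP puts this step's electronic reaction energy too high: on the same geometries ωB97M-V/def2-TZVP gives +27.8 kcal/mol.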